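As drawn, `CC(=O)[C:5]#[N+:2][O-:7].CO[C:8]#[CH:3]>>CO[c:8]1[o:7][n:2][c:5](C(C)=O)[cH:3]1` has an acetyl group on C5 and a methoxy group on C8, while C3 carries one hydrogen. The step drawn here, read from left to right, is a 1,3-dipolar cycloaddition of a nitrile oxide to an alkyne. One reactant, `CC(=O)[C:5]#[N+:2][O-:7]`, is the nitrile oxide: C5 is joined by a triple bond to N2, which bears a formal positive charge, and N2 is joined to O7, which bears a formal negative charge. The carbonyl carbon of the acetyl group is the remaining neighbour of C5. The other reactant, `[CH:3]#[C:8]OC`, is the alkyne, with a triple bond between C3 and C8: C3 is its terminal carbon, and the oxygen of the methoxy group is attached at C8. The product, `CO[c:8]1[cH:3][c:5](C(C)=O)[n:2][o:7]1`, is an isoxazole, a neutral ring of five atoms in the sequence O7, N2, C5, C3, C8. Two new bonds stand on the product side: C5-C3, which joins the nitrile oxide carbon to the terminal alkyne carbon, and O7-C8, which joins the oxide oxygen to the carbon bearing the methoxy group. No pair of bonded atoms comes apart. C5-N2 and C3-C8, both triple in the reactants, are drawn as double bonds in the ring. In the product, C8 has two oxygen neighbours, O7 and the methoxy oxygen. The comparison is of electronic energies in the gas phase; reaction energies are differences between the separate, relaxed molecules of the two sides; the two levels differ in how the energy is computed, not in the structures: the geometries are those of B3LYP-D3(BJ)/def2-SVP. The reaction energy of this step is -88.7 kcal/mol at B3LYP/def2-SVP, -93.9 kcal/mol at B3LYP-D3(BJ)/def2-SVP; that is a shift of -5.2 kcal/mol. Over 231 counted steps of this class, the median shift is -7.0 kcal/mol, with eight of ten between -8.5 kcal/mol and -5.4 kcal/mol; this step is among those counted and lies over that span. With a further step of this class in hand, the estimate of the reaction energy at B3LYP-D3(BJ)/def2-SVP is the value at B3LYP/def2-SVP less 7.0 kcal/mol, with a margin of 1.6 kcal/mol, that span's farthest reach from its median; that margin is on the change of level alone. For this step the rule yields -88.7 kcal/mol less 7.0 kcal/mol, that is -95.7 kcal/mol; the value computed at B3LYP-D3(BJ)/def2-SVP is -93.9 kcal/mol; the difference, 1.8 kcal/mol, is outside the margin.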